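`[H]/[N:5]=[C:9](\C)OC[CH:8]=O`

On seeing the structures, the forecaster thought of an internal hydride shift joined to a ring closure. The forecaster reasoned that N5 would act as the nucleophile toward the aldehyde carbon C8. It reasoned that H8 would go over as a hydride to C9, and it thought that C9 should accept it because of the double bond to nitrogen and the oxygen attached there.

The drawn structures show the following. The reactant is `[H]/[N:5]=[C:9](\C)OC[CH:8]=O`, an open chain with an imine-type nitrogen at one side and an aldehyde at the other. The product is `C[C@@H:9]1OC[C:8](=O)[NH:5]1`, a five-membered ring. Between the two pictures N5-C8 forms, C9-H8 forms, and C8-H8 breaks. The double bond C9-N5 drops to a single bond. The four reacting atoms N5, C8, H8 and C9 form a ring of four atoms at the saddle point.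

On the cost, the forecaster argued that the hydrogen on an aldehyde carbon should be hard to pull off with no base to help. It expected the hydride to have to bridge C8 and C9 in a ring that is only being made, and it pictured an awkward geometry there. The forecaster thought that the nitrogen attack would help by feeding electron density into C8. It assumed that the amide of the product would give the saddle point hardly any help. From this the forecaster concluded that the barrier should be high for a gas-phase step. On geometry, it expected the hydride to sit about evenly between its two carbons, and it guessed that the new nitrogen-carbon bond would be only partly made. The forecaster judged that the transition state would be balanced.

Now the geometry of the saddle point. The calculation gives 1.62 Å for C9-H8 and 1.59 Å for N5-C8 and 1.39 Å for C8-H8 at the transition state. For reference, the aldehyde hydrogen shows a C8-H8 distance of 1.11 Å in the reactant as the data set optimised it, and the closed ring shows a C9-H8 distance of 1.10 Å in the product as the data set optimised it and an N5-C8 distance of 1.36 Å. The vibrational analysis of the saddle point gives a single imaginary frequency of 1323i cm-1.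

To see what the bonds are doing, one convention is needed: charges are IAO charges and bond orders are Wiberg bond orders in the IAO basis, at B3LYP-D3(BJ)/def2-SVP on the data set's geometries. On how far each bond has come: C9-H8 has made 31% of its change in bond order at the transition state, and N5-C8 has made 61% of its change in bond order. For the bond to the aldehyde hydrogen, C8-H8 has made 47% of its change in bond order. As an overall figure, on average the three forming and breaking bonds stand at 46% of their change in bond order. The calculation also gives a synchronicity of 0.83 at the transition state. The question whether H8 looks like a hydride is addressed by its charge: the calculation gives a charge of 0.09 e on H8 in the reactant as the data set optimised it and a charge of -0.07 e on H8 at the transition state.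

The energies come next, and their convention is this: the level is ωB97X-D3/def2-TZVP in the gas phase and the energies are given in electronic energy, unless something else is named; a barrier is counted from the reactant as the data set optimised it. The energies at ωB97X-D3/def2-TZVP are those of the data set of Grambow, Pattanaik and Green; the set checked that the motion of the imaginary mode fits the bonds that change and reports no path followed down from the saddle point; bond orders, charges and any energy named at B3LYP-D3(BJ)/def2-SVP are ours, on the data set's geometries. For the ring closure the calculation gives a barrier of 62.7 kcal/mol in electronic energy at ωB97X-D3/def2-TZVP in the gas phase (above the reactant as the data set optimised it). For the balance between open chain and ring it gives a reaction energy of -19.7 kcal/mol in electronic energy at ωB97X-D3/def2-TZVP in the gas phase (between the two sides as the data set optimised them). Opening the ring again has a reverse barrier of 82.5 kcal/mol in electronic energy at ωB97X-D3/def2-TZVP in the gas phase (above the product as the data set optimised it).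

That leaves the guesses, one at a time. On the height of the barrier: the blind forecast of 38.0 kcal/mol for the barrier in electronic energy at ωB97X-D3/def2-TZVP in the gas phase (above the reactant as the data set optimised it) came out 24.7 kcal/mol too low. On the hydrogen's distance to its new carbon: the blind forecast of 1.40 Å for C9-H8 at the transition state came out 0.22 Å too short. On the ring-closing bond: the forecast of 1.85 Å for N5-C8 came out 0.26 Å too long. On the look of the saddle point: the blind forecast that the transition state would be central holds: the transition state is central.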